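Student: In `C/[C:5](O)=[C:7](/O)[CH:1](O)[CH:3]=O>>C[C:5](O)([CH:3]=O)/[C:7](O)=[CH:1]/O`, where along the path does the formyl group let go of one carbon and take hold of the other, and how high is the climb?

Tutor: Begin with what the drawing shows. The reactant is `C/[C:5](O)=[C:7](/O)[CH:1](O)[CH:3]=O`. C1 bears a hydrogen, a hydroxyl group and the aldehyde carbon C3. C1 is joined to C7, which has a hydroxyl group of its own and is drawn with a double bond to C5. C5 carries a methyl group and a further hydroxyl group. The product is `C[C:5](O)([CH:3]=O)/[C:7](O)=[CH:1]/O`. There C3 sits on C5, which now has four substituents other than hydrogen: the methyl group, the hydroxyl group, the formyl group and C7. Reading one drawing against the other, C1-C3 breaks and C5-C3 forms. C7-C5 drops to a single bond, and C1-C7 rises to a double bond. C3, C1, C7 and C5 are the reacting atoms, and at the transition state they form a ring of four atoms.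

What would one expect from the structures alone? A forecaster who saw no number pictured the formyl carbon partly bonded to both ends of the three-carbon chain in a single transition state, so the path should run in one stage. The forecaster reasoned that C1 is secondary and supported by its hydroxyl group, and that C5 with its methyl group should be less willing to take up the formyl group until the old bond has loosened; C1-C3 was therefore expected to change before C5-C3. The forecaster argued that one dihydroxy alkene is exchanged for another, so the energy change should be small and the transition state should be central. The forecaster thought that a shift of this kind without a catalyst would be costly, but that the hydroxyl groups should make it cheaper.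

Now follow the path itself. Two conventions come before any number. For the energies: unless something else is named, an energy here is an electronic energy at B3LYP-D3(BJ)/def2-SVP in the gas phase, and a barrier is counted from the minimum at the reactant end of the path. For the bonds: by bond order is meant the Wiberg bond order in the IAO basis, by charge the IAO charge.

The place to look is the top of the climb, where C3 stands between its old partner and its new one: at 46% of the stretch of the path in which the bonds change the electronic energy at B3LYP-D3(BJ)/def2-SVP in the gas phase is 51.8 kcal/mol above the minimum at the reactant end of the path, with C5-C3 at 1.94 Å (bond order 0.47), C1-C3 at 1.98 Å (0.48). On the location of that point, the blind forecast that the transition state would be central holds: judged by how far the bond changes have come, the transition state is central. As to the sequence of the two bonds to C3, the forecast that C1-C3 would change before C5-C3 along the path stays open: the calculation does not settle it.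

From the top, keep watching the same two distances to C3 down to the end of the stretch. In the calculation, at 100% of the stretch of the path in which the bonds change the electronic energy at B3LYP-D3(BJ)/def2-SVP in the gas phase is 15.8 kcal/mol above the minimum at the reactant end of the path, with C5-C3 at 1.56 Å (bond order 0.89), C1-C3 at 2.58 Å (0.07). The blind forecast that the path would run in one stage holds: along the path the bonds change in one stage.

That leaves your question about the height. The path has a barrier in electronic energy above the minimum at the reactant end of the path at B3LYP-D3(BJ)/def2-SVP in the gas phase that comes to 51.8 kcal/mol. A single-point energy on the same geometries yields a barrier in electronic energy above the minimum at the reactant end of the path at ωB97M-V/def2-TZVP//B3LYP-D3(BJ)/def2-SVP in the gas phase that comes to 54.9 kcal/mol. Regarding the height, the blind forecast of 33.0 kcal/mol for the barrier in electronic energy above the minimum at the reactant end of the path at B3LYP-D3(BJ)/def2-SVP in the gas phase was 18.8 kcal/mol too low.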